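`O=C1CC[N+:7](=[CH2:6])[N-:3]1.CS(=O)(=O)[C:5](C)=[CH2:4]`

The bonds to be made and broken among N3, N7, C6, C5 and C4 are read from the labelled reaction `O=C1CC[N+:7](=[CH2:6])[N-:3]1.CS(=O)(=O)[C:5](C)=[CH2:4]>>CS(=O)(=O)[C@@:5]1(C)[CH2:6][N:7]2CCC(=O)[N:3]2[CH2:4]1`. The step drawn here, read from left to right, is a 1,3-dipolar cycloaddition of an azomethine imine to an alkene. The azomethine imine `[CH2:6]=[N+:7]1CCC(=O)[N-:3]1` is a five-membered ring of N3, N7, two methylene carbons and a carbonyl carbon bonded to N3. N7 carries the formal positive charge and a double bond to the exocyclic methylene carbon C6, and N3 carries the formal negative charge. The alkene `[CH2:4]=[C:5](C)S(C)(=O)=O` has a methylene end, C4, and its other carbon, C5, bears a methyl group and a methylsulfonyl group. Two bonds form: C6-C5 joins the exocyclic carbon to the substituted alkene carbon, and N3-C4 joins the negatively charged nitrogen to the methylene end. C6-N7 drops to a single bond, and C5-C4 drops to a single bond. In the product `C[C@:5]1(S(C)(=O)=O)[CH2:6][N:7]2CCC(=O)[N:3]2[CH2:4]1` both formal charges are gone, and a second five-membered ring, made up of N3, N7, C6, C5 and C4, shares both nitrogen atoms with the original one. C5 now holds four different groups and is drawn with one configuration. The geometries are those optimised in the gas phase, and a solvent model enters by single-point energies on them; as its zero a barrier has the separated molecules; the level is B3LYP-D3(BJ)/def2-SVP throughout, and the kind of energy is electronic. From a conductor-like polarizable continuum model of acetonitrile to the SMD (solvation model based on density) continuum model of acetonitrile this step's barrier goes from 5.6 kcal/mol to 4.5 kcal/mol; the shift with the change of model is -1.1 kcal/mol. With 247 steps of this class counted, the barrier shifts by a median of -0.7 kcal/mol, in eight of ten steps by -1.2 kcal/mol to -0.4 kcal/mol; this step belongs to those counted and lies within that span. For a further step that belongs to this class, its barrier in the conductor-like model of acetonitrile less 0.7 kcal/mol stands for the one in the SMD model of acetonitrile; the margin that goes with the estimate is 0.5 kcal/mol, the farthest that the span runs from its median; that margin is on the change of model alone; the margin of this class is larger than half of its median shift (0.5 kcal/mol against 0.7 kcal/mol): in eight of ten counted steps the barrier shifts the same way, by -1.2 kcal/mol at one end and -0.4 kcal/mol at the other. Worked through for this step, 5.6 kcal/mol less 0.7 kcal/mol equals 4.9 kcal/mol, and the calculation in the SMD model of acetonitrile has 4.5 kcal/mol; the gap, 0.4 kcal/mol, lies inside the margin; the barrier in the conductor-like model of acetonitrile, left as it is, lies 1.1 kcal/mol from the value computed in the SMD model of acetonitrile. The transition state computed for this step is the exo one; the endo one lies lower in energy.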